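`CS(=O)(=O)[C:5]([CH:3]=[CH2:6])=[CH2:7].CCOC[CH:4]=[O:2]`

How does the barrier of this ring closure compare when the group on C5 is methylsulfonyl and when it is bromo?

Let us begin with what the drawings tell us, before any energy comes in. The methylsulfonyl member is drawn as `CS(=O)(=O)[C:5]([CH:3]=[CH2:6])=[CH2:7].CCOC[CH:4]=[O:2]>>CCOC[C@@H:4]1[CH2:6][CH:3]=[C:5](S(C)(=O)=O)[CH2:7][O:2]1`, and the bromo member as `Br[C:5]([CH:3]=[CH2:6])=[CH2:7].CCOC[CH:4]=[O:2]>>CCOC[C@@H:4]1[CH2:6][CH:3]=[C:5](Br)[CH2:7][O:2]1`. Both start from the same aldehyde, `CCOC[CH:4]=[O:2]`; only the diene differs, `[CH2:6]=[CH:3][C:5](=[CH2:7])S(C)(=O)=O` in one member and `[CH2:6]=[CH:3][C:5](=[CH2:7])Br` in the other. Follow the labels and you will see C6 join C4 and C7 join O2, closing a ring of six atoms. Around that ring, C4-O2 drops to a single bond, C5-C7 and C6-C3 drop to single bonds, and C3-C5 rises to a double bond. The varied group stands on C5, which gains no new sigma bond of its own. C5 is joined directly to C7, one of the two diene atoms that do gain one, so the change sits right next to a reacting atom.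

What might one guess from that alone? The forecaster reasoned that the aldehyde would accept electron density from the diene. It expected any group that drains density from the diene to raise the barrier. The forecaster judged that the methylsulfonyl group would pull density away from C7, the atom that must attack O2. The forecaster thought that bromine would withdraw weakly and give back lone-pair density, so the bromo diene should stay nucleophilic. The forecaster concluded that the bromo member would have the lower barrier, and it guessed at the size of the gap between the two.

The setting, unless another is named: electronic energy, ωB97M-V/def2-TZVP//B3LYP-D3(BJ)/def2-SVP, the gas phase, with a barrier measured from the separated molecules. The blind forecast that the bromo member would have the lower barrier does not hold: the barrier in electronic energy above the separated molecules at ωB97M-V/def2-TZVP//B3LYP-D3(BJ)/def2-SVP in the gas phase for the methylsulfonyl member, 18.7 kcal/mol, is lower than that for the bromo member, 24.5 kcal/mol. As for the size, the blind forecast of 3.0 kcal/mol for the gap by which the bromo member would lie below the other, both barriers taken in electronic energy above the separated molecules at ωB97M-V/def2-TZVP//B3LYP-D3(BJ)/def2-SVP in the gas phase, came out 8.8 kcal/mol too large. In the calculation, the barrier in electronic energy above the separated molecules at ωB97M-V/def2-TZVP//B3LYP-D3(BJ)/def2-SVP in the gas phase of the methylsulfonyl member lies 5.8 kcal/mol below that of the bromo member.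

Now let us go to each transition state and take the bonds one at a time. Bond orders are Wiberg bond orders in the IAO basis and charges are IAO charges, at B3LYP-D3(BJ)/def2-SVP. The group stands next to C7, so begin with the bond that C7 makes to O2, and with the atoms around it. The two members are about the same in the share of its change in bond order that C7-O2 has made, the charge on C6 and the charge on C4, all at the transition state. On C7 itself the calculation finds -0.14 e on C7 at the transition state of the bromo member, beside -0.12 e on C7 at the transition state of the methylsulfonyl member. At the partner atom of that bond, the charge on O2 at the transition state of the bromo member, -0.44 e, is more negative than that at the transition state of the methylsulfonyl member, -0.41 e.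

Then turn to the new bond at the far end of the diene. Here, C6-C4 has made 46% of its change in bond order at the transition state of the bromo member, and C6-C4 has made 41% of its change in bond order at the transition state of the methylsulfonyl member. Setting the two new bonds of the sulfonyl compound side by side, C7-O2 and C6-C4 are about equally far along at the transition state of the methylsulfonyl member. Along the path as a whole, the transition state is central in both members.

Two comparisons remain for you to weigh. Where the step ends, the reaction energy in electronic energy between the separate, relaxed molecules of the two sides at ωB97M-V/def2-TZVP//B3LYP-D3(BJ)/def2-SVP in the gas phase for the bromo member, -29.3 kcal/mol, is higher than that for the methylsulfonyl member, -31.8 kcal/mol. Finally, the barrier in electronic energy above the separated molecules at B3LYP-D3(BJ)/def2-SVP in the gas phase for the bromo member, 17.9 kcal/mol, is higher than that for the methylsulfonyl member, 11.1 kcal/mol.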